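We begin at the reactant end of the path, with both molecules drawn whole on the board, and here is the step with its labels: `C[CH2:8][OH:7].C[C@H](C1CCC1)[CH:3]=[O:4]>>C[CH:8]=[O:7].C[C@H](C1CCC1)[CH2:3][OH:4]`. As drawn, from left to right, this step is an uncatalysed transfer of two hydrogens from an alcohol to a carbonyl group. Let us take the left side apart, one molecule at a time. The alcohol is `C[CH2:8][OH:7]`: C8 carries O7, O7 carries H7, and C8 also carries H8, a methyl group and one further hydrogen. Its partner is `C[C@@H]([CH:3]=[O:4])C1CCC1`, where C3 is the carbonyl carbon, double-bonded to O4 and bearing one hydrogen. The carbon next to the carbonyl group is a stereocentre. That stereocentre carries a methyl group, a hydrogen and a four-membered ring. On the right side of the board we draw `CC=O` and `C[C@@H](CO)C1CCC1`.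

Now we count what has to change. Two bonds form, H8-C3 and H7-O4, and two break, H8-C8 and O7-H7. H8 goes from C8 to C3 and H7 goes from O7 to O4, so the alcohol carbon ends up as a new carbonyl carbon and the old carbonyl carbon ends up bearing a hydroxyl group. C8-O7 rises to a double bond, and C3-O4 drops to a single bond.

We fix our conventions on the board so that we can put heights on all this. What follows is electronic energy at B3LYP-D3(BJ)/def2-SVP in the gas phase, with each barrier counted from the complex of the two partners, wherever nothing else is named. The charges are IAO charges and the bond orders are of Wiberg's kind, in the IAO basis.

Our eyes go to H8 and H7, the two hydrogens that change partners. In the calculation, the point at 4% of the stretch of the path in which the bonds change has an electronic energy at B3LYP-D3(BJ)/def2-SVP in the gas phase of 11.5 kcal/mol above the complex of the two partners, with 1.88 Å for H8-C3 (bond order 0.06), 1.65 Å for H7-O4 (0.10), 1.11 Å for H8-C8 (0.88), 0.98 Å for O7-H7 (0.77).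

Where does the transition state lie? At the transition state the four forming and breaking bonds stand, on average, at 50% of their change in bond order; under 40% counts as early and over 60% as late, so it is central; the per cent of the stretch measures something else, the place on the way. At the transition state, H8-C3, H7-O4, H8-C8 and O7-H7 are about equally far along.

How high is that transition state? The calculation finds a barrier that comes to 29.8 kcal/mol above the complex of the two partners, in electronic energy at B3LYP-D3(BJ)/def2-SVP in the gas phase. Beside it stands a barrier that comes to 33.9 kcal/mol above the complex of the two partners, in electronic energy at ωB97M-V/def2-TZVP//B3LYP-D3(BJ)/def2-SVP in the gas phase. The path runs in one stage.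

Now we return to H8 and H7, on the product side of the transition state. There, the point at 96% of the stretch of the path in which the bonds change has an electronic energy at B3LYP-D3(BJ)/def2-SVP in the gas phase of 12.3 kcal/mol above the complex of the two partners, with 1.11 Å for H8-C3 (bond order 0.88), 0.98 Å for H7-O4 (0.76), 1.84 Å for H8-C8 (0.06), 1.63 Å for O7-H7 (0.11).

The point at 96% of that stretch is not the path's end: its energy stands 13.3 kcal/mol above the minimum at the product end of the path. We have a reaction energy of -1.0 kcal/mol between the minima at the two ends of the path, in electronic energy at B3LYP-D3(BJ)/def2-SVP in the gas phase.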